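Let us read this step from its structures, beginning with the groups on and next to the reacting atoms: `CC(=O)[N-:9][N+:4](C)=[CH2:2].CC[C:6]#[CH:8]>>CC[C:6]1=[CH:8][CH2:2][N:4](C)[N:9]1C(C)=O`. The step drawn here, read from left to right, is a 1,3-dipolar cycloaddition of an azomethine imine to an alkyne.

What do you see on the reactant side? One molecule is a chain of a carbon and two nitrogens. N9 carries an acetyl group and the formal negative charge. N4 carries a methyl group and the formal positive charge. C2 is a methylene end, joined to N4 by a double bond. The other molecule is a terminal alkyne: C6 bears an ethyl group, C8 bears a hydrogen, and a triple bond joins the two.

And the product side? You find one neutral molecule, a five-membered ring with two nitrogen atoms bonded to each other and one carbon-carbon double bond.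

Which bonds are new? Two bonds form. C2-C8 joins the methylene end to the alkyne carbon with the hydrogen, and N9-C6 joins the nitrogen with the acetyl group to the alkyne carbon with the ethyl group.

Which bonds are gone? No connection between two atoms is lost outright. C2-N4 drops to a single bond, and C8-C6, a triple bond among the reactants, is a double bond in the product. And the charges? The formal charges on N9 and N4 are gone.

The geometries, the harmonic frequencies and the energies all come from one level, B3LYP-D3(BJ)/def2-SVP in the gas phase; for both reaction energies the reactant side's energy is taken off the product side's: a difference between the separate, relaxed molecules of the two sides; the class is one in which two molecules become one. The correction of this step is +4.5 kcal/mol: its reaction energy is -64.7 kcal/mol in electronic energy and -60.2 kcal/mol with zero-point energy. Joining two molecules into one turns part of their free motion into vibrations; each vibration holds zero-point energy even at absolute zero, and the product side carries more of that energy. Over all 22,029 computed steps in which two molecules become one, whatever their class, none larger than 28 non-hydrogen atoms, around a median of +4.5 kcal/mol, four in five of the corrections lie from +3.4 kcal/mol to +5.6 kcal/mol; for a step whose class is not counted, that gives: electronic reaction energy plus 4.5 kcal/mol, margin 1.1 kcal/mol. That count is mostly of cycloadditions, though, and a whole class of any kind can lie outside its margin. Narrowed to this class (137 counted steps) the median correction is +4.4 kcal/mol and four in five fall between +4.0 kcal/mol and +4.7 kcal/mol; this step lies inside that range. The finer rule puts the reaction energy with zero-point energy of a further step of the class at its electronic reaction energy plus 4.4 kcal/mol, margin 0.4 kcal/mol, as far as that range reaches from the median; the margins told here describe the correction's spread, not the reaction energy's accuracy. On this step the rule by the count of molecules gives -60.2 kcal/mol, which is the computed value to the tenth. By the class's rule the estimate is -64.7 kcal/mol plus 4.4 kcal/mol, or -60.3 kcal/mol: a gap of 0.1 kcal/mol to the computed -60.2 kcal/mol, inside that rule's margin of 0.4 kcal/mol; the nearer estimate is the coarser one.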